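`[Pd+:3]([c:2]1c(C)c(nc(N2CCN(CC2)C)n1)NC(C)C)(<-[P:6](c1ccccc1)(c1ccccc1)c1ccccc1)<-[OH:4][B-:5](O)([c:1]1ccc(F)cc1)O`

The pyrimidine ring sits on Pd3 through C2, and the para-fluorophenyl ring sits on B5 through C1. Here is the step: `[Pd+:3]([c:2]1c(C)c(nc(N2CCN(CC2)C)n1)NC(C)C)(<-[P:6](c1ccccc1)(c1ccccc1)c1ccccc1)<-[OH:4][B-:5](O)([c:1]1ccc(F)cc1)O>>[Pd:3]([c:2]1c(C)c(NC(C)C)nc(N2CCN(C)CC2)n1)([c:1]1ccc(cc1)F)(<-[P:6](c1ccccc1)(c1ccccc1)c1ccccc1)<-[OH:4][B:5](O)O` The step is a transmetalation from a bound boronate. That pyrimidine also carries a methyl group next to C2, an isopropylamino group and a methylpiperazinyl group. Pd3 also holds O4, and B5 carries that hydroxyl plus two others. The phosphine is triphenylphosphine, bound through P6. The drawing leaves it out, but C1 bridges B5 and Pd3 from the start. A neural network potential named OrbMol v2 yielded energies and geometries. The bond Pd3-C1 is completed, and C1-B5 is lost. This is one step of the cycle, from a complex taken as already formed.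

The forecaster read Pd3 as a T-shaped cationic centre with a weak contact to C1 filling the fourth site, and saw the transfer running through a compact ring of Pd3, O4, B5 and C1. Little reorganisation seemed necessary, as C1 already sat near Pd3 and the tetrahedral, anionic boron made its aryl group nucleophilic. The main motion was taken to be C1 sliding from boron to palladium while B5 relaxed towards a planar boric acid held by O4, and the loss of the charge-separated borate pointed to a step clearly downhill or close to it. Three features seemed to push the barrier up: C1 had to take the site opposite the strongly donating phosphine, the amino donors on the pyrimidine left palladium less electrophilic, and the para fluorine weakened the migrating ring a little. Crowding from the phosphine and the ortho methyl added to that, though the aryl rings could twist out of the way. Ion-pair-like attraction and the ready-made contact were judged to keep the barrier modest. The saddle point was pictured as fairly central, and slightly early on the palladium side.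

The potential approximates ωB97M-V/def2-TZVPD. Now the calculated path, atom by atom. Pd3-C1 goes from 2.31 Å through 2.15 Å in the transition state to 2.05 Å. The forecast of 2.24 Å for the forming bond at the saddle point turned out 0.09 Å too long. C1-B5 runs from 1.66 Å in the first minimum to 2.01 Å at the saddle point. The guess for the breaking bond at the transition state, 1.90 Å, proved 0.11 Å too short. At the transition state B5-O4 stands at 1.46 Å; it is 1.54 Å in the first minimum and 1.40 Å in the second minimum. Pd3-O4 runs from 2.14 Å in the first minimum to 2.17 Å at the saddle point. Pd3-C2 is 1.97 Å at all three points. At the transition state Pd3-P6 measures 2.29 Å; it is 2.24 Å in the first minimum and 2.35 Å in the second minimum. Around Pd3, C1 faces P6 and O4 faces C2 in the transition structure.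

Energies now. The scale is gas-phase electronic energy, from the starting minimum. The path takes a climb of 12.5 kcal/mol to the saddle point. The path started from a single initial conformer. The forecast of 11.0 kcal/mol for the barrier lay 1.5 kcal/mol too low. The end minus the start comes to 0.1 kcal/mol, and the two count as level.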